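`FC(F)(F)[C@H:5]1[CH:3]=[N:8][CH2:1]1`

Let us start with what is drawn on the board. The trifluoromethyl group sits on C5, and C5 also carries one hydrogen. C5 is joined to C3 on one side and to C1 on the other, so the trifluoromethyl group stands next to both of those carbons. C3 carries one hydrogen and is doubly bonded to N8. N8 is joined to C1, a methylene carbon, and that closes the ring. The drawn ring has four atoms. Here is the reaction as drawn: `FC(F)(F)[C@H:5]1[CH:3]=[N:8][CH2:1]1>>FC(F)(F)/[CH:5]=[CH:3]/[N:8]=[CH2:1]`. The step drawn here, read from left to right, is a four-electron ring opening of a 1-azetine.

Reading across the arrow, C5-C1 breaks, so the ring is gone. C5-C3 rises to a double bond, N8-C1 rises to a double bond, and C3-N8 drops to a single bond. On the right, the atoms form an open chain in the order C5, C3, N8, C1. C1 is now a methylene end on N8, and the trifluoromethyl group still sits on C5. Neither side carries a formal charge.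

Two conventions go on the board next. Energies are given in electronic energy at B3LYP-D3(BJ)/def2-SVP in the gas phase, unless something else is named, and a barrier is counted from the minimum at the reactant end of the path. By bond order is meant the Wiberg bond order in the IAO basis.

We walk along the path from the reactant end, with C5-C1 as the bond to watch. Our eyes go to C5-C1, and at 24% of the stretch of the path in which the bonds change the electronic energy at B3LYP-D3(BJ)/def2-SVP in the gas phase is 28.7 kcal/mol above the minimum at the reactant end of the path, with C5-C1 at 1.95 Å (bond order 0.81).

Where does the transition state lie? The transition state lies at 43% of the stretch of the path in which the bonds change. How high does it stand? The climb to that saddle point comes out as a 34.3 kcal/mol barrier in electronic energy above the minimum at the reactant end of the path at B3LYP-D3(BJ)/def2-SVP in the gas phase. That saddle point also carries a 37.3 kcal/mol barrier in electronic energy above the minimum at the reactant end of the path at ωB97M-V/def2-TZVP//B3LYP-D3(BJ)/def2-SVP in the gas phase.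

How far have the bond changes come there? Judged by how far the bond changes have come, the transition state is central. At what point of the path does C5-C1 reach half of its change? C5-C1 reaches half of its change at 47% of the stretch of the path in which the bonds change. Do the bonds change in a single stretch or in separate stretches? Along the path the bonds change in one stage.

Our eyes return to C5-C1, and at 74% of the stretch of the path in which the bonds change the electronic energy at B3LYP-D3(BJ)/def2-SVP in the gas phase is 22.4 kcal/mol above the minimum at the reactant end of the path, with C5-C1 at 2.35 Å (bond order 0.21). At 74% of that stretch the path is not yet at its end: the energy there lies 28.6 kcal/mol above the minimum at the product end of the path. The calculation gives a -6.2 kcal/mol reaction energy in electronic energy between the minima at the two ends of the path at B3LYP-D3(BJ)/def2-SVP in the gas phase.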